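Here is the step, a ketone beside an iridium hydride: `CO[C@H]1C[C:4](=[O:6])CC[C@@]1(O)C/C=C/c1ccccc1.[IrH+:7]<-1<-2<-3<-4<-5([N:1](S(=O)(=O)C)CC[NH2:3]5)<-[cH]5[cH]4[cH]3[cH-]2[cH]51>>CO[C@H]1C[C@@H:4]([OH:6])CC[C@@]1(O)C/C=C/c1ccccc1.[Ir+:7]<-1<-2<-3<-45([NH:3]CC[N:1]5S(=O)(C)=O)<-[cH]5[cH]4[cH]1[cH-]2[cH]35`. By the drawing, C4-H7 and O6-H3 form, and Ir7-H7 and N3-H3 break. The step is a transfer of two hydrogens, one from iridium and one from nitrogen, to a carbonyl group. The ketone is a cyclohexanone carrying a methoxy group, a tertiary hydroxyl and a styryl chain. In the starting complex Ir7 carries cyclopentadienyl and a mesylated ethylenediamine. Ir7 also carries hydride H7, the mesyl group sits on N1, and the amine nitrogen N3 carries H3. The charges drawn on the metal and on its ring cancel, and the complex is neutral. Behind geometries and energies stands OrbMol v2 (a neural network potential). At the start and at the end the two drawn molecules form one complex.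

The forecaster had the structures, the type of step, the method and a remark on the start, and no number. The forecaster read a polar iridium-hydride bond and an amine proton made more acidic by the mesyl group, and left the ketone off the metal, in the outer sphere, hydrogen-bonded through O6 to H3. A plain cyclopentadienyl ring donates less than a fully methylated one, which made the hydride seem only moderately rich, but the unconjugated cyclohexanone carbonyl, with a methoxy group nearby, looked fairly electrophilic. The styryl chain and the tertiary hydroxyl were thought to matter little, as was the side of approach. The forecaster pictured a concerted but uneven transfer, the hydride leading and the proton following late, with O6 turning alkoxide-like at the transition state. With a hydrogen-bonded minimum at the start, the barrier was taken to be modest. The forecaster reasoned that the end gained strong carbon-hydrogen and oxygen-hydrogen bonds but left an unsaturated amido iridium centre, helped by the sulfonamide, the ring and a hydrogen bond from the alcohol to nitrogen, and it expected a slightly uphill step with a moderately late saddle point.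

Now for what came out. At the saddle point the hydride lies nearer to carbon than to the metal but still bridges both, and the proton is on the move. Follow the hydride first. Ir7-H7 goes from 1.59 Å at the start to 1.87 Å at the saddle point. For Ir7-H7 in the transition state the forecast came to 1.73 Å, 0.14 Å too short. At the saddle point C4-H7 is 1.25 Å, at the end 1.10 Å. The forecast of 1.55 Å for C4-H7 in the transition structure lay 0.30 Å too long. At the saddle point the angle Ir7-H7-C4 comes to 150°. Then take the proton. N3-H3 runs from 1.02 Å at the start to 1.21 Å in the transition structure. No length is given for O6-H3 at the saddle point, where the method is less certain. At the end O6-H3 is 0.97 Å. The carbonyl and the metal's nitrogens complete the geometry. O6-C4 is 1.22 Å at the start, 1.33 Å in the transition structure and 1.43 Å at the end. At the transition state Ir7-N3 stands at 2.08 Å; it is 2.14 Å at the start and 1.93 Å at the end. At the transition state Ir7-N1 comes to 2.06 Å; it is 2.09 Å at the start and 2.02 Å at the end.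

Now the energies. OrbMol v2 was fitted to ωB97M-V/def2-TZVPD; a small network trained at that level on like steps corrected the electronic energies. Electronic energies include no zero-point energy, and a hydrogen moves in this step. Barriers count from the first minimum, in gas-phase electronic energy. The calculation puts the step at a 25.9 kcal/mol barrier. A single arrangement and conformer of the partners was followed, and a lower one is not ruled out. The forecast of 11.0 kcal/mol for the barrier proved 14.9 kcal/mol too low. Counted from the start, the final form is 10.1 kcal/mol higher. The guess of 3.0 kcal/mol for end minus start turned out 7.1 kcal/mol too low. The same profile holds a return barrier of 15.8 kcal/mol. The earlier and later steps of the cycle were not calculated.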